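`C[CH:2]=[C:6]=O.CC(C)[CH:8]=[O:5]>>CC(C)[C@H:8]1[C@H:2](C)[C:6](=O)[O:5]1`

`C[CH:2]=[C:6]=O.CC[CH:8]=[O:5]>>CC[C@H:8]1[C@H:2](C)[C:6](=O)[O:5]1`

One class holds both reactions shown: taken from left to right as drawn, either one is a [2+2] cycloaddition of a ketene with a carbonyl compound to a beta-lactone.

The single change between the two reactions is the group on C8: an isopropyl group in the isopropyl member, an ethyl group in the ethyl member. On the left-hand side of each reaction stand two separate molecules: the ketene, in which C6 is doubly bonded to C2, and the carbonyl compound, in which C8 is doubly bonded to O5. On the right-hand side stands one molecule, the beta-lactone. It has two bonds that the left-hand side lacks: the new bond C2-C8 and the new bond C6-O5. The ring of C2, C6, O5 and C8 has four members. Two double bonds are gone: C2-C6 drops to a single bond, and C8-O5 drops to a single bond. The changed group sits directly on C8 on both sides, an atom whose bonds change: on the carbonyl carbon at the left, on a ring carbon at the right.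

The same structures, those optimised at B3LYP-D3(BJ)/def2-SVP, are used at both levels; a difference of 1.0 kcal/mol or less is too close to call; above that, the lower reaction energy is the more negative or less positive one; gas phase and electronic energy are common to the four reaction energies; both reaction energies are defined alike: the difference between the separate, relaxed molecules of the two sides, with the left-hand side subtracted. The reaction energies at B3LYP-D3(BJ)/def2-SVP are -34.4 kcal/mol (the isopropyl member) and -33.3 kcal/mol (the ethyl member): the isopropyl member is lower in reaction energy by 1.1 kcal/mol. At ωB97M-V/def2-TZVP the reaction energy of the isopropyl member is -35.5 kcal/mol and that of the ethyl member -34.4 kcal/mol; the difference comes to 1.1 kcal/mol, and the lower value belongs to the isopropyl member. The difference, the ethyl member's reaction energy less the isopropyl member's, is what a formal exchange would cost or give: the ethyl member's reaction forwards together with the isopropyl member's backwards. The isopropyl member's reaction energy shifts by -1.1 kcal/mol between B3LYP-D3(BJ)/def2-SVP and ωB97M-V/def2-TZVP; the ethyl member's shifts by -1.1 kcal/mol; the difference is +1.1 kcal/mol both times: unchanged to the tenth. For 461 pairs from 357 reactions of the class, one reaction energy shifts by 0.8 kcal/mol and a pair's difference by 0.4 kcal/mol (median sizes); in eight pairs out of ten the difference changes by 0.9 kcal/mol at most; ranking is possible at B3LYP-D3(BJ)/def2-SVP for 393 pairs: at ωB97M-V/def2-TZVP the ranking comes out the same in 382, opposite in none, too close to call in 11; that count includes this pair. For one more pair from the class, carry the difference at B3LYP-D3(BJ)/def2-SVP over unchanged; eight times out of ten the difference at ωB97M-V/def2-TZVP lies within 0.9 kcal/mol of that; of the 393 ranked pairs the ranking survives in 382; for a single reaction energy the median shift is 0.8 kcal/mol, two times the difference's 0.4 kcal/mol or more; the accuracy of either level is not what these counts test. In this pair the difference is the same to the tenth at both settings, within the rule's 0.9 kcal/mol; and the isopropyl member keeps the lower reaction energy from B3LYP-D3(BJ)/def2-SVP to ωB97M-V/def2-TZVP.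

How often such an estimate holds was counted on some computed cases of the class; for further cases it may hold less often.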